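A sceptic starts from the drawing alone, and the drawing is this: `FC(F)[C:1]#[N+:9][S-:5].C[C:2]1=[CH:4]CCC1=O>>C[C@:2]12C(=O)CC[C@H:4]1[C:1](C(F)F)=[N:9][S:5]2`. On the left, C1 carries the difluoromethyl group and is drawn triple-bonded to N9; N9 has a plus sign, and S5, bonded to N9 at the end of the chain, has a minus sign. Also on the left stands a ring of five atoms. In that ring C2 carries the methyl group and is bonded to the carbonyl carbon, while C4 carries one hydrogen and is bonded to a ring methylene; C2 and C4 are drawn double-bonded to each other. The step drawn here, read from left to right, is a 1,3-dipolar cycloaddition of a nitrile sulfide to an alkene.

What must change can be read from the right-hand side of the arrow. C1-C4 forms, and S5-C2 forms. C4-C2 drops to a single bond. C1-N9 is drawn triple on the left and double on the right. N9 and S5 stay bonded to each other. The product as drawn holds two rings of five atoms that share one bond. So the carbon bearing the difluoromethyl group ends up on the ring carbon with the hydrogen, and the sulfur ends up on the ring carbon with the methyl group, next to the carbonyl.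

Three things have to be known. How high is the climb from the two partners? Where on the path does the summit lie? And do C1-C4 and S5-C2 change together or one after the other? Each of these needs a number from the calculation.

The terms have to be fixed at the outset: barriers are counted from the complex of the two partners; unless something else is named they are given in electronic energy, in the gas phase, at B3LYP-D3(BJ)/def2-SVP. Likewise, by bond order is meant the Wiberg bond order in the IAO basis, by charge the IAO charge.

Start with the height. The climb comes out as a barrier of 7.0 kcal/mol in electronic energy above the complex of the two partners at B3LYP-D3(BJ)/def2-SVP in the gas phase. Beside it stands a barrier of 10.4 kcal/mol in electronic energy above the complex of the two partners at ωB97M-V/def2-TZVP//B3LYP-D3(BJ)/def2-SVP in the gas phase.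

Does the path pause anywhere, or is it one unbroken run? The path runs in one stage. Where, then, does the summit lie? The transition state lies at 22% of the stretch of the path in which the bonds change. The sceptic asks what that position means for the bonds themselves. Judged by how far the bond changes have come, the transition state is early.

The question of the two new bonds is still open. Do they move as a pair? Along the path C1-C4 changes before S5-C2. How does that look in terms of progress along the path? C1-C4 reaches half of its change at 34% of the stretch of the path in which the bonds change, and S5-C2 reaches half of its change at 52% of that stretch.

A claim of that kind wants checking in the molecule itself. The thing to look at is the pair of distances, C1-C4 and S5-C2, with the bond order of each beside it, at a point past the summit. At 50% of the stretch of the path in which the bonds change the electronic energy at B3LYP-D3(BJ)/def2-SVP in the gas phase is 5.6 kcal/mol below the complex of the two partners, with C1-C4 at 1.73 Å (bond order 0.78), S5-C2 at 2.78 Å (0.44).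

Now the same pair again, with the sulfur and C2 as the atoms to watch. At 97% of that stretch the energy is -33.6 kcal/mol, with C1-C4 at 1.52 Å (bond order 0.97), S5-C2 at 2.12 Å (0.80). At 97% of that stretch the path is not yet at its end: the energy there lies 6.7 kcal/mol above the minimum at the product end of the path. The step carries a -40.3 kcal/mol reaction energy in electronic energy between the minima at the two ends of the path at B3LYP-D3(BJ)/def2-SVP in the gas phase. On the same geometries the more reliable ωB97M-V/def2-TZVP gives this step a reaction energy of -50.8 kcal/mol.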